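The forecaster had the drawn structures, the list of bonds that change, and the method to be used. It had no geometry, no energy and no bond order. The starting material is `[CH3:6][CH2:7][N:1]1[CH2:5][C@H]1C`, a three-membered ring of one nitrogen and two carbons, with an ethyl group on N1 and a methyl group on one ring carbon. The products are `C=C`, `[H][H]` and `C[C@@H]1C=N1`.

What has to happen? The whole change is `C[C@H]1[N:1]([CH2:7][CH3:6])[CH2:5]1>>[CH2:6]=[CH2:7].[H][H].C[C@H]1[N:1]=[CH:5]1`. C5-H5 breaks at the ring carbon, C6-H6 breaks at the end of the ethyl group, and C7-N1 breaks where the ethyl group joins the ring. The new bond H6-H5 forms between the two freed hydrogens. C6-C7 rises to a double bond and N1-C5 rises to a double bond. The atoms H5, C5, N1, C7, C6 and H6 make a ring of six.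

How high did the forecaster think the climb would be? The forecaster reasoned that two bonds from carbon to hydrogen and one from carbon to nitrogen would have to be given up before the new bonds paid anything back. It thought the products would be poor in energy, since the small ring would remain and would take on a double bond inside it. A costly barrier was therefore expected.

Where on the path did it place the saddle point? The forecaster reasoned that a climb toward such poor products should put the transition state toward the product side. Both bonds from carbon to hydrogen were expected to be stretched beyond bonding distance. The forecaster expected C6-H6 to be the longer of the two, because the ethyl group would also have to lengthen its bond to nitrogen.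

What does the geometry look like? The calculation starts from C6-H6 at 1.10 Å at the reactant end of the path and C5-H5 at 1.10 Å, with C7-N1 at 1.46 Å. At the saddle point it gives 0.89 Å for H6-H5 and 1.62 Å for C6-H6 and 2.23 Å for C7-N1 and 1.58 Å for C5-H5 at the transition state. The structure has a single imaginary frequency of 865i cm-1.

How much of each bond is left there? For what comes next, the bond orders are of Wiberg's kind, in the IAO basis and the charges are IAO charges, at B3LYP-D3(BJ)/def2-SVP. The calculation gives a C6-H6 bond order of 0.27 at the transition state, a C5-H5 bond order of 0.28 and a C7-N1 bond order of 0.29. The new bond shows an H6-H5 bond order of 0.61. As a measure of the whole, on average the four forming and breaking bonds stand at 69% of their change in bond order. The calculation also gives a synchronicity of 0.96 at the transition state, and the path runs in one stage.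

Which motion carries the molecule over the top? In the calculation, of the stretching of the four forming and breaking bonds in the imaginary mode, C5-H5 makes up 45%. Beside it, of the stretching of the four forming and breaking bonds in the imaginary mode, C6-H6 makes up 36%.

What does it cost? On the convention: the level is M06-2X/def2-TZVP//B3LYP-D3(BJ)/def2-SVP in the gas phase and the energies are given in electronic energy, unless something else is named; a barrier is counted from the minimum at the reactant end of the path. The calculation gives a barrier of 93.2 kcal/mol in electronic energy above the minimum at the reactant end of the path at M06-2X/def2-TZVP//B3LYP-D3(BJ)/def2-SVP in the gas phase. For the whole change it gives a reaction energy of 63.2 kcal/mol in electronic energy between the minima at the two ends of the path at M06-2X/def2-TZVP//B3LYP-D3(BJ)/def2-SVP in the gas phase.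

Now the guesses, one at a time. On the height of the climb, the blind forecast of 88.0 kcal/mol for the barrier in electronic energy above the minimum at the reactant end of the path at M06-2X/def2-TZVP//B3LYP-D3(BJ)/def2-SVP in the gas phase came out 5.2 kcal/mol too low.

On the place of the saddle point, the blind forecast that the transition state would be late holds: this is a late transition state.

On the bond at the ethyl end, the blind forecast of 1.55 Å for C6-H6 at the transition state came out 0.07 Å too short, which counts as a hit.

On the bond at the ring carbon, the forecast of 1.50 Å for C5-H5 came out 0.08 Å too short, which counts as a hit.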